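`Cc1cccc([C:6]#[N+:2][S-:9])c1.OC[C:7]#[CH:3]`

Two new bonds have to be made today, C6-C3 and S9-C7, and here is the reaction as drawn: `Cc1cccc([C:6]#[N+:2][S-:9])c1.OC[C:7]#[CH:3]>>Cc1cccc(-[c:6]2[n:2][s:9][c:7](CO)[cH:3]2)c1`. Take the first molecule. You see C6 carrying the methyl-bearing benzene ring and joined by a triple bond to N2, which has the formal positive charge, and N2 in turn holds S9, which has the formal negative charge. Now the alkyne. C3 is the carbon with the hydrogen on it, and C7 is the carbon that carries the hydroxymethyl group. So C6 must bond to C3, and S9 must bond to C7. No bond has to be cut: C6-N2 and C3-C7 are triple bonds in the drawing, and each pair of atoms stays joined. Read around the new ring on the right of the arrow: C6, N2, S9, C7, C3, and back to C6. Notice where that puts the groups: the benzene ring stands on C6, next to N2, and the hydroxymethyl group stands on C7, next to S9. The methyl group and the hydroxyl group take part in none of the bond changes as drawn. The drawn ring has five members. As drawn, from left to right, this step is a 1,3-dipolar cycloaddition of a nitrile sulfide to an alkyne.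

So you have a drawing and two bonds to make. The drawing leaves the energies and the distances open, and for those you turn to the calculation. Barriers are counted from the complex of the two partners; unless something else is named they are given in electronic energy, in the gas phase, at B3LYP-D3(BJ)/def2-SVP. The bond orders are of Wiberg's kind, in the IAO basis. The path has a single stage.

How high is the barrier? In the calculation it comes out as an 11.3 kcal/mol barrier in electronic energy above the complex of the two partners at B3LYP-D3(BJ)/def2-SVP in the gas phase. Beside it stands a 13.9 kcal/mol barrier in electronic energy above the complex of the two partners at ωB97M-V/def2-TZVP//B3LYP-D3(BJ)/def2-SVP in the gas phase.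

And where does the transition state lie? The transition state lies at 22% of the stretch of the path in which the bonds change. The two forming bonds have made 18% of their change in bond order at the transition state, on average: by that measure (under 40% early, over 60% late) it is early; where it lies on the way, in per cent of the stretch, is another measure.

What do C6-C3 and S9-C7 look like further along the path? At 51% of the stretch of the path in which the bonds change the electronic energy at B3LYP-D3(BJ)/def2-SVP in the gas phase is 7.0 kcal/mol below the complex of the two partners, with C6-C3 at 1.78 Å (bond order 0.80), S9-C7 at 2.52 Å (0.61). Keep your eye on C6 and C3, and on S9 and C7. At 97% of that stretch the energy is -59.7 kcal/mol, with C6-C3 at 1.48 Å (bond order 1.17), S9-C7 at 1.89 Å (1.08). At 97% of that stretch the path is not yet at its end: the energy there lies 15.7 kcal/mol above the minimum at the product end of the path. Overall, the calculation gives a -75.4 kcal/mol reaction energy in electronic energy between the minima at the two ends of the path at B3LYP-D3(BJ)/def2-SVP in the gas phase.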